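As drawn in `C=[CH:2][O:7][CH2:5][O:6]NN>>[O:7]=[CH2:5].C=[CH:2][O:6]NN`, a vinyl group sits on O7 and a hydrazine unit on O6, and a methylene carbon, C5, stands between these two oxygens. A class means here the same pattern of bonds that form, break or change their order, between the same elements; its members are steps of two public data sets, computed anew. The reactant `C=[CH:2][O:7][CH2:5][O:6]NN` is an open chain of seven heavy atoms, uncharged and without a ring. C2 is the inner carbon of the vinyl group: it carries one hydrogen, the double bond to the methylene end of that group, and O7. O7 has two neighbours, C2 and C5. C5 carries two hydrogens besides its two oxygens. O6 has C5 on one side and, on the other, a nitrogen that bears one hydrogen and a terminal amino group. Two bonds break in this step: C2-O7, which ties the vinyl group to its oxygen, and C5-O6, which ties the methylene carbon to the oxygen of the hydrazine side. One bond forms, C2-O6, between the vinyl carbon and that same oxygen. C5-O7 rises to a double bond. The carbon-carbon double bond of the vinyl group and the nitrogen-nitrogen bond are untouched as drawn, and no hydrogen changes its partner. The drawn structures state which bonds differ between the two sides; the sequence of those changes is not drawn in them. The products are `[CH2:5]=[O:7]`, in which C5 and O7 now stand alone as a carbonyl unit, and `C=[CH:2][O:6]NN`, in which the vinyl group is bonded to O6 and the hydrazine unit is kept whole. At the saddle point the reacting atoms C2, O7, C5 and O6 form a ring of four atoms. On geometries from B3LYP-D3(BJ)/def2-SVP throughout: electronic energies in the gas phase, with barriers from the minimum at the reactant end of the path. At B3LYP/def2-SVP this step's barrier is 70.9 kcal/mol, at B3LYP-D3(BJ)/def2-SVP 70.3 kcal/mol: a move by -0.6 kcal/mol. Of its class 112 steps are computed alike: for them that move has a median of -0.7 kcal/mol, and eight of ten lie between -1.5 kcal/mol and -0.1 kcal/mol: this step lies inside that span. The barrier at B3LYP/def2-SVP with the class's median added came within 0.8 kcal/mol of the barrier at B3LYP-D3(BJ)/def2-SVP in eight of ten or more of these steps: allow for as much on a next step of the class. For this step too the sum came within the allowance: 70.2 kcal/mol, 0.1 kcal/mol from its barrier at B3LYP-D3(BJ)/def2-SVP; without the median added the miss is 0.6 kcal/mol; this step is one of the 112 steps counted.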